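`CC(C)(C)C[C@:3]1([Br:9])[N:4]=[N:8]1`

On the ring carbon C3 of the starting material sit a bromine, Br9, and a methylene group that carries a tert-butyl group. C3, N4 and N8 make up a three-membered ring, with a double bond between N4 and N8. The step as drawn is `CC(C)(C)C[C@:3]1([Br:9])[N:4]=[N:8]1>>CC(C)(C)C[C:3][Br:9].[N:4]#[N:8]`. The step drawn here, read from left to right, is a loss of dinitrogen from a diazirine to a carbene. C3-N4 and C3-N8 break in the same step. N4 and N8 go off as one small molecule, while C3 keeps Br9 and the methylene group.

How high is the saddle point on the way there? And does it carry one number or several once the kind of energy is changed? The setting, unless another is named: electronic energy, ωB97M-V/def2-TZVP//B3LYP-D3(BJ)/def2-SVP, the gas phase; a barrier is measured from the reactant at its lowest located minimum. Starting from the bare electronic energy, the diazirine faces a barrier of 34.8 kcal/mol at ωB97M-V/def2-TZVP//B3LYP-D3(BJ)/def2-SVP in the gas phase, in electronic energy, above the reactant at its lowest located minimum.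

What does zero-point energy do to that height? With it included, the step has a barrier of 32.4 kcal/mol at ωB97M-V/def2-TZVP//B3LYP-D3(BJ)/def2-SVP in the gas phase, in electronic energy with zero-point energy, above the reactant at its lowest located minimum. The correction can also be read on its own: going from electronic energy to electronic energy with zero-point energy at B3LYP-D3(BJ)/def2-SVP in the gas phase lowers the barrier, counted from the reactant at its lowest located minimum, by 2.4 kcal/mol.

Enthalpy is the next kind of energy along. The enthalpy of activation is the difference in heat content between the saddle point and the reactant. For this step the calculation has a barrier of 32.7 kcal/mol at ωB97M-V/def2-TZVP//B3LYP-D3(BJ)/def2-SVP in the gas phase, in enthalpy, above the reactant at its lowest located minimum. Read on its own, going from electronic energy to enthalpy at B3LYP-D3(BJ)/def2-SVP in the gas phase lowers the barrier, counted from the reactant at its lowest located minimum, by 2.1 kcal/mol.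

Now to free energy, the kind a synthetic chemist tends to ask for. Here the step comes out with a barrier of 32.0 kcal/mol at ωB97M-V/def2-TZVP//B3LYP-D3(BJ)/def2-SVP in the gas phase, in free energy (harmonic, 1 atm), above the reactant at its lowest located minimum. Read on its own, going from electronic energy to free energy (harmonic, 1 atm) at B3LYP-D3(BJ)/def2-SVP in the gas phase lowers the barrier, counted from the reactant at its lowest located minimum, by 2.8 kcal/mol.

What about the treatment of the low modes? Handling them after Grimme gives a barrier of 32.0 kcal/mol at ωB97M-V/def2-TZVP//B3LYP-D3(BJ)/def2-SVP in the gas phase, in free energy (low modes after Grimme, 1 atm), above the reactant at its lowest located minimum.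

And the standard state? Moving to the harmonic treatment at the new standard state gives a barrier of 32.0 kcal/mol at ωB97M-V/def2-TZVP//B3LYP-D3(BJ)/def2-SVP in the gas phase, in free energy (harmonic, 1 M), above the reactant at its lowest located minimum. Applying both choices gives a barrier of 32.0 kcal/mol at ωB97M-V/def2-TZVP//B3LYP-D3(BJ)/def2-SVP in the gas phase, in free energy (low modes after Grimme, 1 M), above the reactant at its lowest located minimum.

Where does the step lead?

The step shows a 6.1 kcal/mol reaction energy at ωB97M-V/def2-TZVP//B3LYP-D3(BJ)/def2-SVP in the gas phase, in electronic energy, between the minima at the two ends of the path.

The calculation also has an 11.1 kcal/mol reaction energy at B3LYP-D3(BJ)/def2-SVP in the gas phase, in electronic energy, between the minima at the two ends of the path.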